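Which bonds form, and which break? Here is the first reaction: `C/[C:2](=C/N)[CH:10](O)[C-:8]=[NH2+:5]>>C[C:2](=C/N)/[C:8]([NH2:5])=[CH:10]/O`. Trust the drawing and nothing else: one bond forms, C8-C2, and one breaks, C2-C10. In the same step C8-N5 drops to a single bond and C8-C10 rises to a double bond. Now the second reaction: `O[CH:1]=[CH2:6].[CH-:4]=[N+:13]=[CH2:9]>>O[CH:1]1[CH:4]=[N:13][CH2:9][CH2:6]1`. Here two bonds form, C1-C4 and C9-C6, and the drawing has none that breaks. In the same step C1-C6 drops to a single bond and C9-N13 drops to a single bond.

A list of bonds deserves checking atom by atom. The molecule that enters the first reaction is a short open chain. C10 bears one hydrogen and a hydroxyl group, and it stands between C2 and C8. C2 carries a methyl group and a double bond to a carbon with an amino group. C8 carries a formal negative charge and a double bond to N5, which has two hydrogens and a formal positive charge. What happens to this chain? C2 takes its methyl group and its double bond along, leaves C10 and ends on C8. Every atom on the left of the arrow is still there on the right: the step is a rearrangement inside a single molecule. In the product C8 is bonded to C2, to N5 and to C10. N5 is now a neutral amino group, and C10 keeps its hydrogen and its hydroxyl group and is doubly bonded to C8. The formal charges are gone. The product has two amino groups, one on C8 and one at the end of the double bond from C2, and its two carbon-carbon double bonds are joined through C8-C2. In the calculation the transition state of the step has three of its four labelled atoms in a ring, C2, C8 and C10, with C8-N5 outside it.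

The second reaction takes two molecules. One is an enol: C1 carries a hydroxyl group and one hydrogen and is doubly bonded to C6, a methylene end. The other is a chain of three atoms, C4, N13 and C9, with double bonds on both sides of N13. C4 has one hydrogen and a formal negative charge, N13 has a formal positive charge, and C9 is a methylene end. The two ends of the chain go to the two carbons of the enol: C4 to C1, and C9 to C6. One product comes out, a five-membered ring with one nitrogen in it. Going round that ring, one meets C1, C4, N13, C9 and C6. C1 keeps its hydroxyl group and its hydrogen. N13 has two neighbours in the ring, C4 through a double bond and C9 through a single bond. C6 and C9 are now two methylene groups side by side. The formal charges are gone here too. What stands at the end that was absent at the start is the ring itself, closed by two new carbon-carbon bonds.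

Lay the two drawings next to each other and test each claim against them. They are alike in three things. In each, a molecule with a formal plus and a formal minus goes in and neutral atoms come out. In each, a new carbon-carbon bond appears. In each, the product carries a hydroxyl group and nitrogen. They are unlike in much. The product of the first reaction is an open chain with its amino groups on the outside, and the product of the second is a ring with its nitrogen inside the ring. The first reaction breaks a carbon-carbon bond, and the second breaks none. Two counts remain, and each is to be made by hand: how many molecules stand left of each arrow, and whether a hydrogen is among the atoms that change partners. Counted over both drawings, two molecules go into the second reaction, one into the first reaction; in neither is a hydrogen among the atoms whose bonds form or break.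

The level is ωB97M-V/def2-TZVP on geometries from B3LYP-D3(BJ)/def2-SVP in the gas phase throughout; the first reaction's barriers are counted from the minimum at the reactant end of the path, the second's from the separated molecules. Zero-point and thermal terms come from a frequency calculation at B3LYP-D3(BJ)/def2-SVP, at 298.15 K. The first reaction's barrier in kcal/mol: electronic energy 24.6; with zero-point energy 23.2; enthalpy 22.8; free energy (harmonic, 1 atm) 24.1; free energy (low modes after Grimme, 1 M) 23.6. For the second reaction, in kcal/mol: 10.9 in electronic energy, 12.5 with zero-point energy, 11.7 as an enthalpy, 23.7 as a free energy (harmonic, 1 atm), 21.9 as a free energy (low modes after Grimme, 1 M). At 298.15 K a move of the standard state from 1 atm to 1 M takes 1.9 kcal/mol (RT ln 24.46) off a free-energy barrier where two molecules become one saddle point, as in the second reaction; where one species goes in, as in the first reaction, it changes nothing. Apart from the standard state, the last step moves the first reaction's barrier by about -0.4 and the second's by about +0.1 kcal/mol: the low modes' treatment after Grimme.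

Set the group that moves inside one molecule beside the two molecules that close a ring, and adding zero-point energy moves the first reaction's barrier by -1.4 and the second reaction's by +1.6 kcal/mol: the first reaction's step is the lower by 3.0 kcal/mol. Between the open chain and the five-membered ring, the first reaction's barrier is the higher in both: by 13.7 kcal/mol in electronic energy and by 1.7 kcal/mol in free energy (low modes after Grimme, 1 M), a gap narrower by 12.0 kcal/mol. The first reaction carries C2 over from C10 to C8, and the second closes a five-membered ring. Zero-point energy changes the first reaction's barrier less the second's by -3.0, the step to enthalpy by +0.4, the step to free energy by -10.7 and the last step by +1.3 kcal/mol: -12.0 kcal/mol in all, from +13.7 kcal/mol in electronic energy to +1.7 kcal/mol in free energy (low modes after Grimme, 1 M); a plus raises the first reaction's barrier against the second's. Of the four steps the step to free energy moves the gap most; the step to free energy and the last step pull against each other. On one side stands a lone open chain, on the other an enol and a chain of three atoms, and from enthalpy to free energy (harmonic, 1 atm) the second reaction's barrier shifts by +12.0 and the first reaction's by +1.3 kcal/mol; 10.7 kcal/mol lies between the two steps, and the higher one is the second reaction's. In the first reaction the one molecule that goes in is still one structure at its saddle point. Of the first reaction's step of +1.3 kcal/mol from enthalpy to free energy (harmonic, 1 atm), translation gives 0.0, rotation +0.1, the vibrations +1.2 kcal/mol. Two molecules become one structure at the saddle point of the second reaction, with C1-C4 and C9-C6 as the new bonds between them. Of the second reaction's step of +12.0 kcal/mol from enthalpy to free energy (harmonic, 1 atm), translation gives +10.5, rotation +4.5, the vibrations -3.0 kcal/mol. Laid side by side, the lone chain and the ring-closing molecules show that translation and rotation, the motion of whole molecules, move the second reaction's barrier by +15.0 and the first reaction's by +0.1 kcal/mol: in the second reaction the vibrations give back a part of what the lost motion costs. For our own pair, the lone chain and the two molecules that close the ring, the step from enthalpy to free energy is the higher for the reaction from two molecules, as in 100 of 100 pairs of this kind. Two molecules that move and turn freely become one structure at the saddle point; motions of whole molecules become vibrations, entropy is lost, and at 298.15 K that loss raises the free-energy barrier.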